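`[H]/[N:9]=[NH+:6]/[CH2-:2].O[CH:7]=[CH2:3]`

Student: How far does the barrier of this cycloaddition move when the level of theory is changed?

Tutor: Begin with the ring of atoms in which the bonds change. At the saddle point the reacting atoms C2, N6, N9, C7 and C3 form a ring of five atoms. Three of them come from `[H]/[N:9]=[NH+:6]/[CH2-:2]`, where C2 carries the formal negative charge and N6 the positive one. The other two are the carbons of the double bond in `O[CH:7]=[CH2:3]`, and C7 is the one that bears the hydroxyl group. Two bonds form: C2-C3 is a new bond, and C7-N9 is a new bond as well. In the drawn structures C7-C3 drops to a single bond, and N9-N6 drops to a single bond too. The product is `O[CH:7]1[NH:9][NH:6][CH2:2][CH2:3]1`, a saturated ring with two neighbouring nitrogen atoms.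

The saddle point and the minima on both sides of it were optimised at B3LYP-D3(BJ)/def2-SVP in the gas phase; every other level is a single point on those structures. Now we need a convention for the numbers: energies are given in electronic energy at B3LYP-D3(BJ)/def2-SVP in the gas phase, unless something else is named, and a barrier is counted from the separated molecules.

Two things are open. What does each change of level do to the barrier? And how high does the barrier stand at each level?

Take the shifts before the barriers, starting with the level whose name stands nearest to that of the geometry. For this saddle point the calculation finds that, in electronic energy in the gas phase, the change from B3LYP-D3(BJ)/def2-SVP to B3LYP/def2-SVP//B3LYP-D3(BJ)/def2-SVP raises the barrier, counted from the separated molecules, by 5.5 kcal/mol. Turning to the remaining level, in electronic energy in the gas phase, the change from B3LYP-D3(BJ)/def2-SVP to M06-2X/def2-TZVP//B3LYP-D3(BJ)/def2-SVP raises the barrier, counted from the separated molecules, by 2.7 kcal/mol.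

Next come the barriers themselves, in the same order of levels. At the geometry's own level the step has a barrier in electronic energy above the separated molecules at B3LYP-D3(BJ)/def2-SVP in the gas phase that comes to 5.3 kcal/mol. The single points on the same structures then yield a barrier in electronic energy above the separated molecules at B3LYP/def2-SVP//B3LYP-D3(BJ)/def2-SVP in the gas phase that comes to 10.8 kcal/mol. The remaining computed value is a barrier in electronic energy above the separated molecules at M06-2X/def2-TZVP//B3LYP-D3(BJ)/def2-SVP in the gas phase that comes to 8.1 kcal/mol.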